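In `CO[C:2]1=[CH:4][C@@H:10]2[O:8][C:1](=O)[C@H:6]1[C:9](C)=[C:7]2OC>>CO[c:2]1[cH:4][cH:10][c:7](OC)[c:9](C)[cH:6]1.O=[C:1]=[O:8]` the bonds to be made and broken are C6-C1 and C10-O8: both break, and no two atoms that were apart become bonded. The reactant is a lactone in which C1, carrying the carbonyl oxygen, and O8 form a two-atom bridge between C6 and C10 of a six-membered carbon ring. That ring runs through C6, C2, C4, C10, C7 and C9 and holds two drawn double bonds, C2-C4 and C9-C7. C6 and C10 are the two ring atoms that carry a hydrogen and stand in neither double bond. Next to C6 stand C2, which bears a methoxy group, and C9, which bears a methyl group. Next to C10 stand C4, which bears a hydrogen, and C7, which bears the second methoxy group. O8-C1 rises to a double bond, and C1 and O8 leave as carbon dioxide. The new benzene ring consists of the six ring carbons, with a hydrogen as the one substituent on each of C6 and C10.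

Of this reaction's class 47 reactions are computed by us and summarised on a card (the numbers of one class's reactions, counted together); each is, as drawn, a retro-Diels-Alder loss of carbon dioxide from the bicyclic adduct of a 2-pyrone and an alkyne; all of them start from the adduct of 2-pyrone, or a 2-pyrone with one group at position 3, 4, 5 or 6, and a disubstituted alkyne; they have 11 to 15 non-hydrogen atoms in all. At ωB97M-V/def2-TZVP//B3LYP-D3(BJ)/def2-SVP in the gas phase, all energies are electronic; a barrier counts from the minimum at the reactant end of the path. The card's barriers: median 19.2 kcal/mol; eight in ten from 16.9 kcal/mol to 21.3 kcal/mol. With each member left out in turn, the median of the others misses its barrier by 1.9 kcal/mol on the mean and comes within two kcal/mol for 68% of them. Made without this reaction, the estimate is 19.3 kcal/mol. 17.8 kcal/mol is the barrier from this reaction's own calculation. That lies inside the span of the card's middle eight tenths. At 1.5 kcal/mol too high, the estimate's miss is smaller than the card's mean error of 1.9 kcal/mol. At the saddle point, for C6-C1 eight of ten of the card's reactions have 1.67 Å to 1.81 Å, the card estimates 1.74 Å, and the calculation gives 1.69 Å; for C10-O8 eight of ten of the card's reactions have 1.88 Å to 1.96 Å, the card estimates 1.93 Å, and the calculation gives 1.95 Å.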